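`[N-:3]=[N+:2]=[O:7].COC(=O)[CH:6]=[C:1](C)C`

The ring in which the bonds change has five atoms: N3, N2 and O7 of `[N-:3]=[N+:2]=[O:7]`, and the two alkene carbons, C1 and C6, of `COC(=O)[CH:6]=[C:1](C)C`. C6 carries the ester group and one hydrogen, and C1 carries two methyl groups. The three-atom unit has an oxygen end and a nitrogen end, and the double bond has one carbon end with the ester group and one with the two methyl groups, so two ring closures are open. N2 is the central atom of the unit and takes no new partner in either of them.

One closure is drawn as `[N-:3]=[N+:2]=[O:7].COC(=O)[CH:6]=[C:1](C)C>>COC(=O)[C@H:6]1[N:3]=[N:2][O:7][C:1]1(C)C`. Here O7-C1 forms and N3-C6 forms. The product is `COC(=O)[C@H]1N=NOC1(C)C`, in which the ester-bearing carbon is bonded to nitrogen and the carbon with the two methyl groups is bonded to oxygen. The other closure is drawn as `[N-:3]=[N+:2]=[O:7].COC(=O)[CH:6]=[C:1](C)C>>COC(=O)[C@H:6]1[O:7][N:2]=[N:3][C:1]1(C)C`. Here O7-C6 forms and N3-C1 forms. The product is `COC(=O)[C@H:6]1[O:7][N:2]=[N:3][C:1]1(C)C`, in which the ester-bearing carbon is bonded to oxygen and the carbon with the two methyl groups is bonded to nitrogen. The two closures share the remaining changes as drawn: in each, C1-C6 drops to a single bond and O7-N2 drops to a single bond. Each product ring holds two carbons, two nitrogens and one oxygen, and the two rings differ in which carbon is bonded to oxygen and which to nitrogen.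

The fork leaves several matters open. How far apart are the atoms of the forming bonds at each saddle point? How high is each barrier, and what separates the two? Do the products differ in energy? And how is charge distributed over the ring atoms on each path?

Take the path that places the ester-bearing carbon at nitrogen. Its optimised saddle point has O7-C1 at 2.03 Å and N3-C6 at 2.03 Å at the transition state of the methoxycarbonyl-bearing carbon at nitrogen path. The reacting atoms form a ring of five atoms there, and the carbonyl group on C6 is s-cis, with its oxygen on the same side of its bond to C6 as the double bond C1-C6.

Now take the path that places the ester-bearing carbon at oxygen. Its optimised structure has O7-C6 at 2.08 Å and N3-C1 at 1.93 Å at the transition state of the methoxycarbonyl-bearing carbon at oxygen path. This saddle point also has a ring of five reacting atoms, and its carbonyl group on C6 is s-cis as well, with its oxygen on the same side of its bond to C6 as the double bond C6-C1.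

The heights of these two saddle points come next: what follows is electronic energy at ωB97M-V/def2-TZVP on geometries from B3LYP-D3(BJ)/def2-SVP in the gas phase, with each barrier counted from the separated molecules, wherever nothing else is named. Setting the two paths side by side, from the methoxycarbonyl-bearing carbon at oxygen path to the methoxycarbonyl-bearing carbon at nitrogen path the barrier in electronic energy above the separated molecules at ωB97M-V/def2-TZVP//B3LYP-D3(BJ)/def2-SVP in the gas phase goes down by 3.4 kcal/mol, from 32.1 kcal/mol to 28.7 kcal/mol. On these barriers, the methoxycarbonyl-bearing carbon at nitrogen path is favoured over the methoxycarbonyl-bearing carbon at oxygen path, of the paths computed.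

The products are the next matter, each being a distinct ring. The reaction energy in electronic energy between the separate, relaxed molecules of the two sides at ωB97M-V/def2-TZVP//B3LYP-D3(BJ)/def2-SVP in the gas phase on the methoxycarbonyl-bearing carbon at oxygen path, -8.8 kcal/mol, and that on the methoxycarbonyl-bearing carbon at nitrogen path, -8.7 kcal/mol, are about the same.

The discussion now returns to the saddle points themselves, and a definition is needed: by bond order is meant the Wiberg bond order in the IAO basis, by charge the IAO charge, at B3LYP-D3(BJ)/def2-SVP. On the place of the saddle point along each path, the transition state is central in both paths. Turning to the oxygen end of the three-atom unit, the charge on O7 at the transition state of the methoxycarbonyl-bearing carbon at nitrogen path, -0.30 e, is more negative than that at the transition state of the methoxycarbonyl-bearing carbon at oxygen path, -0.27 e. At the nitrogen end, the charge on N3 at the transition state of the methoxycarbonyl-bearing carbon at oxygen path, -0.17 e, and that at the transition state of the methoxycarbonyl-bearing carbon at nitrogen path, -0.15 e, are about the same. The carbon ends of the ring remain. One saddle point shows C1 with a charge of 0.14 e at the transition state of the methoxycarbonyl-bearing carbon at nitrogen path and C6 with a charge of -0.20 e. The other shows C1 with a charge of 0.08 e at the transition state of the methoxycarbonyl-bearing carbon at oxygen path and C6 with a charge of -0.13 e.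

A final comparison takes the same two saddle points once more. The barrier in electronic energy above the separated molecules at B3LYP-D3(BJ)/def2-SVP in the gas phase on the methoxycarbonyl-bearing carbon at nitrogen path, 24.3 kcal/mol, is lower than that on the methoxycarbonyl-bearing carbon at oxygen path, 27.3 kcal/mol.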